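`C[N-:6][N+:9]#[C:4]C(F)(F)F.COC(C[C:8]#[CH:7])OC`

The ring in which the bonds change has five atoms, C4, N9, N6, C8 and C7, labelled in `C[N-:6][N+:9]#[C:4]C(F)(F)F.COC(C[C:8]#[CH:7])OC>>COC(C[c:8]1[n:6](C)[n:9][c:4](C(F)(F)F)[cH:7]1)OC`. The step drawn here, read from left to right, is a 1,3-dipolar cycloaddition of a nitrile imine to an alkyne. In `C[N-:6][N+:9]#[C:4]C(F)(F)F`, N6 bears the methyl group and a formal negative charge, while N9 bears a formal positive charge and is triple-bonded to C4, which carries the trifluoromethyl group. In `[CH:7]#[C:8]CC(OC)OC`, C7 is the terminal carbon of the triple bond and still holds its hydrogen; C8 carries a methylene group, and this leads on to a carbon with two methoxy groups. Two bonds form: C4-C7 and N6-C8. The ring of `COC(C[c:8]1[cH:7][c:4](C(F)(F)F)[n:9][n:6]1C)OC` keeps N6 bonded to N9, and C7 stands between C4 and C8.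

How high is the barrier of this step? What happens to that number when the kind of energy changes, and what happens when the method changes on the same geometries? What follows is electronic energy at ωB97M-V/def2-TZVP on geometries from B3LYP-D3(BJ)/def2-SVP in the gas phase, with each barrier counted from the separated molecules, wherever nothing else is named. For the bare electronic energy, the calculation arrives at a barrier that comes to 7.7 kcal/mol in electronic energy above the separated molecules at ωB97M-V/def2-TZVP//B3LYP-D3(BJ)/def2-SVP in the gas phase. The zero-point term brings in a barrier that comes to 8.1 kcal/mol in electronic energy with zero-point energy above the separated molecules at ωB97M-V/def2-TZVP//B3LYP-D3(BJ)/def2-SVP in the gas phase. The enthalpy of activation is the difference in enthalpy between the saddle point and the separated molecules, with zero-point and thermal energy included beside the electronic energy. For this step, enthalpy gives a barrier that comes to 8.0 kcal/mol in enthalpy above the separated molecules at ωB97M-V/def2-TZVP//B3LYP-D3(BJ)/def2-SVP in the gas phase. Free energy in its harmonic form brings a barrier that comes to 20.9 kcal/mol in free energy (harmonic, 1 atm) above the separated molecules at ωB97M-V/def2-TZVP//B3LYP-D3(BJ)/def2-SVP in the gas phase. Treating the low modes after Grimme gives a barrier that comes to 22.0 kcal/mol in free energy (low modes after Grimme, 1 atm) above the separated molecules at ωB97M-V/def2-TZVP//B3LYP-D3(BJ)/def2-SVP in the gas phase. The change of standard state leads to a barrier that comes to 19.0 kcal/mol in free energy (harmonic, 1 M) above the separated molecules at ωB97M-V/def2-TZVP//B3LYP-D3(BJ)/def2-SVP in the gas phase. With the Grimme treatment, the same change leads to a barrier that comes to 20.1 kcal/mol in free energy (low modes after Grimme, 1 M) above the separated molecules at ωB97M-V/def2-TZVP//B3LYP-D3(BJ)/def2-SVP in the gas phase.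

The method is the next thing to vary, while the structures stay fixed. On the geometries optimised at B3LYP-D3(BJ)/def2-SVP, the saddle point's and those of the minima on both sides, the barrier in electronic energy above the separated molecules in the gas phase comes to 3.1 kcal/mol at B3LYP-D3(BJ)/def2-SVP, 6.3 kcal/mol at B3LYP-D3(BJ)/def2-TZVP, 5.9 kcal/mol at M06-2X/6-31G(d), 9.1 kcal/mol at ωB97X-D/def2-TZVP and 7.7 kcal/mol at ωB97M-V/def2-TZVP. Each method can also be set against the level of the geometries. In electronic energy in the gas phase, the change from B3LYP-D3(BJ)/def2-SVP to B3LYP-D3(BJ)/def2-TZVP//B3LYP-D3(BJ)/def2-SVP raises the barrier, counted from the separated molecules, by 3.2 kcal/mol. In electronic energy in the gas phase, the change from B3LYP-D3(BJ)/def2-SVP to M06-2X/6-31G(d)//B3LYP-D3(BJ)/def2-SVP raises the barrier, counted from the separated molecules, by 2.8 kcal/mol. In electronic energy in the gas phase, the change from B3LYP-D3(BJ)/def2-SVP to ωB97X-D/def2-TZVP//B3LYP-D3(BJ)/def2-SVP raises the barrier, counted from the separated molecules, by 6.0 kcal/mol.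

The path leads on to the ring of the product. The step has a reaction energy of -114.9 kcal/mol in electronic energy between the minima at the two ends of the path at ωB97M-V/def2-TZVP//B3LYP-D3(BJ)/def2-SVP in the gas phase. The calculation also yields a reaction energy of -111.9 kcal/mol in electronic energy between the minima at the two ends of the path at B3LYP-D3(BJ)/def2-SVP in the gas phase.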